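Which groups sit on the atoms that react? In the reaction as drawn, `O=[S:2]1(=O)[CH2:1][CH:8]=[CH:4][C:3](c2ccoc2)=[CH:6][CH2:10]1>>O=[S:2]=O.c1cc(/[C:3](=[CH:4]/[CH:8]=[CH2:1])[CH:6]=[CH2:10])co1`, S2 carries two oxo oxygens and stands in a seven-membered ring between two methylene carbons, C1 and C10.

The step drawn here, read from left to right, is a cheletropic loss of sulfur dioxide from a 2,7-dihydrothiepine 1,1-dioxide to a hexa-1,3,5-triene whose middle double bond is cis along the chain.

What lies next to those two methylene carbons? C1 is joined to C8 and C10 to C6, and each of these neighbours is a vinylic carbon with one hydrogen. C8 is double-bonded to C4, and C3 is double-bonded to C6, with a single bond C4-C3 between the two double bonds. C3 bears a furan ring, attached through a ring carbon that has no bond to the furan oxygen. Counted along the ring, C3 stands two bonds from C10 and three bonds from C1.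

Which bonds change? C1-S2 and C10-S2 break, and S2 with its two oxygens makes up the sulfur dioxide. C1-C8, C4-C3 and C6-C10 each rise to a double bond. C8-C4 and C3-C6 each drop to a single bond.

What is new in the product? The seven-membered ring is gone: C1 and C10 are now terminal methylene carbons bound to carbon alone, and C3 bears the furan ring on the middle double bond of an open chain.

The two barriers told here count from the reactant at its lowest located minimum; in this class one molecule passes through the saddle point; all at B3LYP-D3(BJ)/def2-SVP, geometries and harmonic frequencies too, as an ideal gas at 298.15 K and 1 atm.

A Gibbs free energy of activation adds to the electronic barrier the changes in zero-point energy, thermal enthalpy and, times minus the temperature, entropy.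

-3.7 kcal/mol: that is the correction of this step, whose barrier is 20.1 kcal/mol in electronic energy and 16.4 kcal/mol in free energy.

Taken alone the entropy term amounts to -1.6 kcal/mol; with one molecule, translation is kept and rotation nearly so, and what changes is vibration.

109 of this class's steps give a median correction of -4.0 kcal/mol; their middle four fifths span -4.7 kcal/mol to -3.1 kcal/mol; the step told here lies inside that range.

The rule to carry over: electronic barrier less 4.0 kcal/mol gives the barrier in free energy, within 0.9 kcal/mol for at least four in five counted steps.

For this step the median correction gives 16.1 kcal/mol, the computed barrier 16.4 kcal/mol: a gap of 0.3 kcal/mol, inside the margin. B3LYP-D3(BJ)/def2-SVP puts this step's electronic barrier too low: on the same geometries ωB97M-V/def2-TZVP gives 37.5 kcal/mol.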